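What is the barrier of the addition of `O=[C:1]=[CH:7]Br` to `COC(=O)[CH:2]=[O:4]` giving `COC(=O)[C@H:2]1[O:4][C:1](=O)[C@H:7]1Br`, and how does its value depend on the kind of energy quoted? In `O=[C:1]=[CH:7]Br`, C7 carries a bromine and a hydrogen and is doubly bonded to C1, which carries the terminal oxygen. In `COC(=O)[CH:2]=[O:4]`, C2 carries a hydrogen and the ester group and is doubly bonded to O4. C7-C2 forms and C1-O4 forms in the same step, while C7-C1 drops to a single bond and C2-O4 drops to a single bond. The ring of the product has four members, three carbons and one oxygen.

From the structures one would expect the bromine on C7 to make C1 more electrophilic, and that should lower the barrier. The forecaster reasoned that the ester group on C2 should make O4 a weaker nucleophile toward C1, and that this would cancel part of the gain. The forecaster reasoned that closing a four-membered ring would force strong distortion of both partners, and that this would make the addition demanding. For the reaction energy, the forecaster reasoned that trading two pi bonds for two sigma bonds should favour the product, and that the four-membered ring would take back part of that gain.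

What follows is electronic energy at ωB97M-V/def2-TZVP on geometries from B3LYP-D3(BJ)/def2-SVP in the gas phase wherever nothing else is named, with each barrier counted from the separated molecules. In the calculation the addition has a barrier in electronic energy above the separated molecules at ωB97M-V/def2-TZVP//B3LYP-D3(BJ)/def2-SVP in the gas phase that comes to 17.9 kcal/mol. The blind forecast of 31.0 kcal/mol for the barrier in electronic energy above the separated molecules at ωB97M-V/def2-TZVP//B3LYP-D3(BJ)/def2-SVP in the gas phase lies 13.1 kcal/mol over the calculated value. The computed step as a whole carries a reaction energy of -38.9 kcal/mol in electronic energy between the separate, relaxed molecules of the two sides at ωB97M-V/def2-TZVP//B3LYP-D3(BJ)/def2-SVP in the gas phase. The blind forecast of -24.0 kcal/mol for the reaction energy in electronic energy between the separate, relaxed molecules of the two sides at ωB97M-V/def2-TZVP//B3LYP-D3(BJ)/def2-SVP in the gas phase lies 14.9 kcal/mol over the calculated value.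

The answer to the second part of the question starts from the same saddle point. Zero-point energy is the vibrational energy a molecule retains even in its lowest state. With that term included, the addition has a barrier in electronic energy with zero-point energy above the separated molecules at ωB97M-V/def2-TZVP//B3LYP-D3(BJ)/def2-SVP in the gas phase that comes to 19.1 kcal/mol. Enthalpy comes next, and the addition there shows a barrier in enthalpy above the separated molecules at ωB97M-V/def2-TZVP//B3LYP-D3(BJ)/def2-SVP in the gas phase that comes to 18.5 kcal/mol. Free energy is the next kind, and its harmonic form gives a barrier in free energy (harmonic, 1 atm) above the separated molecules at ωB97M-V/def2-TZVP//B3LYP-D3(BJ)/def2-SVP in the gas phase that comes to 31.6 kcal/mol. Going from electronic energy to free energy (harmonic, 1 atm) at B3LYP-D3(BJ)/def2-SVP in the gas phase raises the barrier, counted from the separated molecules, by 13.7 kcal/mol. With the low modes treated after Grimme, the addition has a barrier in free energy (low modes after Grimme, 1 atm) above the separated molecules at ωB97M-V/def2-TZVP//B3LYP-D3(BJ)/def2-SVP in the gas phase that comes to 32.4 kcal/mol. The standard state is the remaining choice. Harmonic free energy on the molar standard state comes to a barrier in free energy (harmonic, 1 M) above the separated molecules at ωB97M-V/def2-TZVP//B3LYP-D3(BJ)/def2-SVP in the gas phase that comes to 29.7 kcal/mol. The form with low modes after Grimme on that standard state is a barrier in free energy (low modes after Grimme, 1 M) above the separated molecules at ωB97M-V/def2-TZVP//B3LYP-D3(BJ)/def2-SVP in the gas phase that comes to 30.5 kcal/mol.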